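Two molecules react as follows: `[H]/[N:7]=[CH:8]\N.C=N[CH:9]([NH2:5])[CH2:6]C>>[H]/[N:5]=[CH:9]/N=C.C[CH2:6][CH:8](N)[NH2:7]`. How high is the barrier, and is the transition state early or late? The convention for the answer is the following. Bond orders (Wiberg, IAO basis) and IAO charges are ours, at B3LYP-D3(BJ)/def2-SVP on the geometries of the RGD1 data set. The saddle point and the energies are that set's own: electronic energies at B3LYP-D3/TZVP in the gas phase, each side as the set optimised it, each molecule on its own. The set assigned the saddle point to this reaction with a trained classifier, and it reports no path followed from it at a DFT level.

What do the drawn structures say? In the reactant `C=N[CH:9]([NH2:5])[CH2:6]C`, C9 carries an amino group with N5 and H5, and an ethyl group attached through C6. The other reactant, `[H]/[N:7]=[CH:8]\N`, holds a double bond between N7 and C8. In the products the ethyl group sits on C8 and the former H5 sits on N7.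

Which bonds change? C8-C6 forms and N7-H5 forms. C6-C9 breaks and H5-N5 breaks. C9-N5 rises to a double bond, and C8-N7 drops to a single bond. The six reacting atoms C6, C9, N5, H5, N7 and C8 make up a ring of six atoms at the transition state.

How far apart are the atoms in that ring? The optimised saddle point has lengths of 2.61 Å for C8-C6 and 1.08 Å for N7-H5 and 2.49 Å for C6-C9 and 1.61 Å for H5-N5 at the transition state.

How far has each of the four bonds come? For the hydrogen shift, H5-N5 has made 77% of its change in bond order, and N7-H5 has made 73% of its change in bond order. For the ethyl shift, C6-C9 has made 71% of its change in bond order, and C8-C6 has made 23% of its change in bond order.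

How does the new carbon-carbon bond stand against the old one? At the transition state, C6-C9 is further along than C8-C6. Against the new bond to hydrogen: the bond order of C8-C6 at the transition state, 0.22, is smaller than that of N7-H5, 0.68.

What of the two bonds that only change their order? The calculation finds a C9-N5 bond order of 1.58 at the transition state and a C8-N7 bond order of 1.42.

Where does the transition state stand overall? As computed, on average the four forming and breaking bonds stand at 61% of their change in bond order, and this is a late transition state.

How high is the climb? It comes out as a barrier of 62.1 kcal/mol above the separate reactants.

How do the two sides compare in energy? The products give a 3.5 kcal/mol reaction energy. The back reaction has a 58.6 kcal/mol reverse barrier above the separate products.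

The answer: a barrier of 62.1 kcal/mol above the separate reactants at B3LYP-D3/TZVP; a late transition state. A second calculation, at the more reliable ωB97M-V/def2-TZVP//B3LYP-D3(BJ)/def2-SVP and with each molecule at its lowest located minimum, gives this step a forward barrier of 76.4 kcal/mol.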